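You want the bonds that have to be made and broken, and you read them off this drawing: `CC[CH:8]=[C:1]=O.O=[C:9]=[CH:3]Cl>>CC[C@@H:8]1[C:1](=O)[C@@H:3](Cl)[C:9]1=O`. As drawn, from left to right, this step is a [2+2] cycloaddition of two ketenes to a cyclobutane-1,3-dione. Which bonds are new on the product side? C8-C9 and C1-C3: two bonds form, each joining a carbon of one ketene to a carbon of the other. And which are gone? The drawing loses no bond outright; C8-C1 drops to a single bond, and C3-C9 drops to a single bond. What are the two molecules on the left? The first, `CC[CH:8]=[C:1]=O`, is ethylketene: C8 carries an ethyl group and a hydrogen, and C1 carries the oxygen. The second, `O=[C:9]=[CH:3]Cl`, is chloroketene: C3 carries a chlorine and a hydrogen, and C9 carries the oxygen. On the right stands one molecule, `CC[C@H:8]1[C:9](=O)[C@H:3](Cl)[C:1]1=O`, with a four-membered carbon ring. What sits where in it? C1 and C9 are ketone carbons, the ethyl group stands on C8 and the chlorine on C3, and C8 and C3 are both stereocentres as drawn. All energies are electronic energies in the gas phase; reaction energies are differences between the separate, relaxed molecules of the two sides; only the level of the energy changes: the geometries are those of B3LYP-D3(BJ)/def2-SVP. From B3LYP/def2-SVP to B3LYP-D3(BJ)/def2-SVP this step's reaction energy goes from -26.2 kcal/mol to -32.4 kcal/mol: the reaction energy shifts by -6.2 kcal/mol. In this class, with 52 steps counted, the shift has its median at -7.3 kcal/mol; -7.9 kcal/mol to -5.2 kcal/mol holds eight of ten; this step, not one of those counted, lies inside that span. For a further step of this class, the class's rule gives its reaction energy at B3LYP-D3(BJ)/def2-SVP as the one at B3LYP/def2-SVP less 7.3 kcal/mol, with a margin of 2.1 kcal/mol, as far as that span reaches from the median; that margin is on the change of level alone. Worked on this step, -26.2 kcal/mol less 7.3 kcal/mol makes -33.5 kcal/mol; the value computed at B3LYP-D3(BJ)/def2-SVP is -32.4 kcal/mol, a gap of 1.1 kcal/mol, inside the margin.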